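`C[C:6]#[N+:7][O-:4].COC(=O)[C:8]1=[CH:2]CCC1=O`

At the saddle point the reacting atoms form a ring of five atoms: O4, N7 and C6 of `C[C:6]#[N+:7][O-:4]`, and C8 and C2 of `COC(=O)[C:8]1=[CH:2]CCC1=O`. In this transition state, a carbonyl group conjugated with the reacting C8-C2 double bond is s-cis to that bond. In the nitrile oxide, C6 bears a methyl group and is triply bonded to N7, which carries the formal positive charge; O4 carries the negative one. In the enone, C8 bears the methyl ester group and sits beside the ring ketone, while C2 bears a hydrogen atom. Two bonds form: C6-C8 closes at the substituted carbon, and O4-C2 closes at the other alkene carbon. C6-N7 drops to a double bond, and C8-C2 drops to a single bond. The product `COC(=O)[C@@:8]12C(=O)CC[C@@H:2]1[O:4][N:7]=[C:6]2C` is a bicycle in which the new heterocycle shares the C8-C2 edge with the cyclopentanone.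

The saddle point and the minima on both sides were optimised at B3LYP-D3(BJ)/def2-SVP in the gas phase; each other level enters as a single point on those geometries. How high is the barrier, and by how much does the number differ when the level is exchanged? As a convention, energies are given in electronic energy at B3LYP-D3(BJ)/def2-SVP in the gas phase, unless something else is named, and a barrier is counted from the separated molecules.

The shifts come before the barriers themselves. With the dispersion term left out and another basis set taken, in electronic energy in the gas phase, the change from B3LYP-D3(BJ)/def2-SVP to B3LYP/6-31G(d)//B3LYP-D3(BJ)/def2-SVP raises the barrier, counted from the separated molecules, by 8.8 kcal/mol. For the remaining level, in electronic energy in the gas phase, the change from B3LYP-D3(BJ)/def2-SVP to ωB97X-D/def2-TZVP//B3LYP-D3(BJ)/def2-SVP raises the barrier, counted from the separated molecules, by 8.1 kcal/mol.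

The barriers stand in the same order of levels. The optimisation's own level yields a barrier of 2.4 kcal/mol in electronic energy above the separated molecules at B3LYP-D3(BJ)/def2-SVP in the gas phase. The next single point leads to a barrier of 11.2 kcal/mol in electronic energy above the separated molecules at B3LYP/6-31G(d)//B3LYP-D3(BJ)/def2-SVP in the gas phase. The third comes out as a barrier of 10.4 kcal/mol in electronic energy above the separated molecules at ωB97X-D/def2-TZVP//B3LYP-D3(BJ)/def2-SVP in the gas phase.

What does the ring closure release? The calculation finds a reaction energy of -40.5 kcal/mol in electronic energy between the separate, relaxed molecules of the two sides at B3LYP-D3(BJ)/def2-SVP in the gas phase. Next stands a reaction energy of -34.0 kcal/mol in electronic energy between the separate, relaxed molecules of the two sides at B3LYP/6-31G(d)//B3LYP-D3(BJ)/def2-SVP in the gas phase. The series closes with a reaction energy of -41.0 kcal/mol in electronic energy between the separate, relaxed molecules of the two sides at ωB97X-D/def2-TZVP//B3LYP-D3(BJ)/def2-SVP in the gas phase. Outside that comparison, ωB97M-V/def2-TZVP, which benchmarks usually find more accurate, gives this step a barrier of 6.4 kcal/mol and a reaction energy of -46.5 kcal/mol on the same geometries.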